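The bonds to make in `Cl/[CH:2]=[CH:6]/[CH:4]=[O:3].C1C[CH:5]=[CH:7]O1>>Cl[C@@H:2]1[CH:6]=[CH:4][O:3][C@H:7]2OCC[C@@H:5]12` are C2-C5 and O3-C7. In the open chain `[O:3]=[CH:4]/[CH:6]=[CH:2]/Cl`, C2 carries the chlorine and O3 is the oxygen on C4. In the ring `[CH:5]1=[CH:7]OCC1`, C7 is the carbon joined to the ring oxygen, and C5 is its partner in the double bond. None of the bonds already drawn is lost outright. C2-C6, C4-O3 and C5-C7 each drop to a single bond, and C6-C4 rises to a double bond. The new six-membered ring runs through C2, C6, C4, O3, C7 and C5, and it shares C5 and C7 with the five-membered ring of the partner.

As drawn, from left to right, this step is a hetero-Diels-Alder reaction of a heterodiene with an alkene.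

We take the saddle point from an optimisation at B3LYP-D3(BJ)/def2-SVP, and the minima on both sides come from that level too. At the saddle point the reacting atoms form a ring of six atoms, and the shape is exo. Every other level on our board is a single point on those geometries. Two questions are open. How high is the barrier at the level of the geometries? And what do the other levels give, for the barrier and for the reaction energy?

Energies are given in electronic energy at B3LYP-D3(BJ)/def2-SVP in the gas phase and a barrier is counted from the separated molecules, unless something else is named. For the climb to the saddle point, the calculation gives a 10.8 kcal/mol barrier in electronic energy above the separated molecules at B3LYP-D3(BJ)/def2-SVP in the gas phase. Between the two ends of the step it finds a reaction energy of -37.5 kcal/mol in electronic energy between the separate, relaxed molecules of the two sides at B3LYP-D3(BJ)/def2-SVP in the gas phase.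

We go through the functionals one at a time, and through the basis sets within each. What does the barrier come to with the functional kept and the basis set changed? Here we have a 15.5 kcal/mol barrier in electronic energy above the separated molecules at B3LYP-D3(BJ)/def2-TZVP//B3LYP-D3(BJ)/def2-SVP in the gas phase. For the two ends we write down a reaction energy of -29.9 kcal/mol in electronic energy between the separate, relaxed molecules of the two sides at B3LYP-D3(BJ)/def2-TZVP//B3LYP-D3(BJ)/def2-SVP in the gas phase. Set against B3LYP-D3(BJ)/def2-SVP, B3LYP-D3(BJ)/def2-TZVP//B3LYP-D3(BJ)/def2-SVP raises the barrier, counted from the separated molecules, by 4.7 kcal/mol; both barriers are in electronic energy in the gas phase.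

Now we keep that basis set and change the functional. What stands on the board then? The step has a 13.5 kcal/mol barrier in electronic energy above the separated molecules at PBE0-D3(BJ)/def2-TZVP//B3LYP-D3(BJ)/def2-SVP in the gas phase. Its two ends are separated by a reaction energy of -39.1 kcal/mol in electronic energy between the separate, relaxed molecules of the two sides at PBE0-D3(BJ)/def2-TZVP//B3LYP-D3(BJ)/def2-SVP in the gas phase. Set against B3LYP-D3(BJ)/def2-SVP, PBE0-D3(BJ)/def2-TZVP//B3LYP-D3(BJ)/def2-SVP raises the barrier, counted from the separated molecules, by 2.7 kcal/mol; both barriers are in electronic energy in the gas phase.

Next comes another functional, which we try with two basis sets, beginning with the one used for the geometries. What is the barrier there? The calculation puts down a 15.2 kcal/mol barrier in electronic energy above the separated molecules at ωB97X-D/def2-SVP//B3LYP-D3(BJ)/def2-SVP in the gas phase. For the ends of the step we note a reaction energy of -42.4 kcal/mol in electronic energy between the separate, relaxed molecules of the two sides at ωB97X-D/def2-SVP//B3LYP-D3(BJ)/def2-SVP in the gas phase. Set against B3LYP-D3(BJ)/def2-SVP, ωB97X-D/def2-SVP//B3LYP-D3(BJ)/def2-SVP raises the barrier, counted from the separated molecules, by 4.4 kcal/mol; both barriers are in electronic energy in the gas phase.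

And with the second basis set, what do we write? We get a 19.8 kcal/mol barrier in electronic energy above the separated molecules at ωB97X-D/def2-TZVP//B3LYP-D3(BJ)/def2-SVP in the gas phase, and beside it goes a reaction energy of -34.9 kcal/mol in electronic energy between the separate, relaxed molecules of the two sides at ωB97X-D/def2-TZVP//B3LYP-D3(BJ)/def2-SVP in the gas phase. Set against B3LYP-D3(BJ)/def2-SVP, ωB97X-D/def2-TZVP//B3LYP-D3(BJ)/def2-SVP raises the barrier, counted from the separated molecules, by 9.0 kcal/mol; both barriers are in electronic energy in the gas phase.

One level is left on our list, and both its functional and its basis set are new to us. What does it give for this saddle point? We find a 15.2 kcal/mol barrier in electronic energy above the separated molecules at M06-2X/6-31G(d)//B3LYP-D3(BJ)/def2-SVP in the gas phase. The two ends of the step stand at a reaction energy of -43.4 kcal/mol in electronic energy between the separate, relaxed molecules of the two sides at M06-2X/6-31G(d)//B3LYP-D3(BJ)/def2-SVP in the gas phase. Set against B3LYP-D3(BJ)/def2-SVP, M06-2X/6-31G(d)//B3LYP-D3(BJ)/def2-SVP raises the barrier, counted from the separated molecules, by 4.4 kcal/mol; both barriers are in electronic energy in the gas phase.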